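Notes on this step, for later. Start with the drawing. `NO[C:4]1([OH:2])C[CH:9]1N` is a three-membered carbon ring. C4 carries a hydroxyl group, O2-H2, and also an amino group bound through an oxygen. C9, bonded to C4 in the ring, carries an amino group and one hydrogen, and the third ring carbon is a plain methylene. The partner is carbon dioxide, `O=[C:5]=[O:8]`, with C5 at its centre and O8 as one of its two oxygens.

The product `NO[C:4](=[O:2])C[CH:9](N)[C:5](=O)[OH:8]` is an open chain. C9-C4 breaks, so the ring opens. C9-C5 forms, so the carbon dioxide ends up on C9 as a carboxylic acid group. O2-H2 breaks and O8-H2 forms, which hands H2 from O2 to O8. C4-O2 rises to a double bond and C5-O8 drops to a single bond. At the saddle point the reacting atoms form a ring of six atoms: C4, C9, C5, O8, H2 and O2.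

The saddle point and the minima on both sides were optimised at B3LYP-D3(BJ)/def2-SVP, and each other level here is a single point on those geometries. Two questions are open: how high is the barrier at the geometry's own level, and how far does the number differ at the other levels? The level is B3LYP-D3(BJ)/def2-SVP in the gas phase and the energies are given in electronic energy, unless something else is named; a barrier is counted from the separated molecules. For this step the calculation finds a barrier of 23.7 kcal/mol in electronic energy above the separated molecules at B3LYP-D3(BJ)/def2-SVP in the gas phase.

Now the single points, one level at a time. The first has a barrier of 30.3 kcal/mol in electronic energy above the separated molecules at B3LYP/def2-SVP//B3LYP-D3(BJ)/def2-SVP in the gas phase. How large is the shift? Going from B3LYP-D3(BJ)/def2-SVP to B3LYP/def2-SVP//B3LYP-D3(BJ)/def2-SVP, in electronic energy in the gas phase, raises the barrier, counted from the separated molecules, by 6.6 kcal/mol.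

Two levels remain. The next one brings a barrier of 33.9 kcal/mol in electronic energy above the separated molecules at M06-2X/def2-TZVP//B3LYP-D3(BJ)/def2-SVP in the gas phase. And its shift? Going from B3LYP-D3(BJ)/def2-SVP to M06-2X/def2-TZVP//B3LYP-D3(BJ)/def2-SVP, in electronic energy in the gas phase, raises the barrier, counted from the separated molecules, by 10.2 kcal/mol.

The remaining level brings a barrier of 33.2 kcal/mol in electronic energy above the separated molecules at ωB97M-V/def2-TZVP//B3LYP-D3(BJ)/def2-SVP in the gas phase. That leaves one shift to note: going from B3LYP-D3(BJ)/def2-SVP to ωB97M-V/def2-TZVP//B3LYP-D3(BJ)/def2-SVP, in electronic energy in the gas phase, raises the barrier, counted from the separated molecules, by 9.5 kcal/mol.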